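Bonds to make and break in `CC(C)[C:8]([C:3](C)(C)[B:9](C)C)=[O:1]>>CC(C)[C:8](=[C:3](C)C)[O:1][B:9](C)C`: B9-O1 forms and B9-C3 breaks. Reading the left side: B9 carries two methyl groups and sits on C3, C3 carries two further methyl groups and is bonded to C8, and C8 holds an isopropyl group and the double bond to O1. On the right, B9 sits on O1 and still carries its two methyl groups. The skeleton between those atoms changes as well: C3-C8 rises to a double bond, and C8-O1 drops to a single bond. So B9 goes from one end of the three-atom chain C3, C8, O1 to the other. The step drawn here, read from left to right, is a 1,3-shift of boron from carbon to oxygen in an alpha-boryl ketone.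

The saddle point and the minima on both sides were optimised at B3LYP-D3(BJ)/def2-SVP; every other level in these notes is a single point on those structures. Open questions: how high is the barrier, what sign does the reaction energy have, and how far do those two numbers differ from level to level?

Convention for these notes: the level is B3LYP-D3(BJ)/def2-SVP in the gas phase, the energies are given in electronic energy and a barrier is counted from the reactant at its lowest located minimum, unless something else is named. Moving B9 over to O1 meets a 10.2 kcal/mol barrier above the reactant at its lowest located minimum, in electronic energy at B3LYP-D3(BJ)/def2-SVP in the gas phase in the calculation. For the whole step, the computed figure is a -23.5 kcal/mol reaction energy between the reactant and the product, each at its lowest located minimum, in electronic energy at B3LYP-D3(BJ)/def2-SVP in the gas phase.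

Now the other levels, starting with a swap of the basis set alone. That single point puts the step at a 12.2 kcal/mol barrier above the reactant at its lowest located minimum, in electronic energy at B3LYP-D3(BJ)/def2-TZVP//B3LYP-D3(BJ)/def2-SVP in the gas phase. On the product side it has a -22.7 kcal/mol reaction energy between the reactant and the product, each at its lowest located minimum, in electronic energy at B3LYP-D3(BJ)/def2-TZVP//B3LYP-D3(BJ)/def2-SVP in the gas phase. In electronic energy in the gas phase, the change from B3LYP-D3(BJ)/def2-SVP to B3LYP-D3(BJ)/def2-TZVP//B3LYP-D3(BJ)/def2-SVP raises the barrier, counted from the reactant at its lowest located minimum, by 2.0 kcal/mol.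

Next, a different functional, paired with two basis sets in turn. The first pairing gives a 10.3 kcal/mol barrier above the reactant at its lowest located minimum, in electronic energy at M06-2X/6-311+G(d,p)//B3LYP-D3(BJ)/def2-SVP in the gas phase. Its companion number for the whole step is a -20.8 kcal/mol reaction energy between the reactant and the product, each at its lowest located minimum, in electronic energy at M06-2X/6-311+G(d,p)//B3LYP-D3(BJ)/def2-SVP in the gas phase. In electronic energy in the gas phase, the change from B3LYP-D3(BJ)/def2-SVP to M06-2X/6-311+G(d,p)//B3LYP-D3(BJ)/def2-SVP moves the barrier, counted from the reactant at its lowest located minimum, by 0.1 kcal/mol: the two values count as about the same.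

The second pairing comes to an 8.7 kcal/mol barrier above the reactant at its lowest located minimum, in electronic energy at M06-2X/def2-TZVP//B3LYP-D3(BJ)/def2-SVP in the gas phase. For the whole step, note down a -23.2 kcal/mol reaction energy between the reactant and the product, each at its lowest located minimum, in electronic energy at M06-2X/def2-TZVP//B3LYP-D3(BJ)/def2-SVP in the gas phase. In electronic energy in the gas phase, the change from B3LYP-D3(BJ)/def2-SVP to M06-2X/def2-TZVP//B3LYP-D3(BJ)/def2-SVP lowers the barrier, counted from the reactant at its lowest located minimum, by 1.5 kcal/mol.

One functional remains, on the basis set of the pairing just noted. There the step carries an 11.4 kcal/mol barrier above the reactant at its lowest located minimum, in electronic energy at ωB97X-D/def2-TZVP//B3LYP-D3(BJ)/def2-SVP in the gas phase. Its entry for the whole step is a -19.7 kcal/mol reaction energy between the reactant and the product, each at its lowest located minimum, in electronic energy at ωB97X-D/def2-TZVP//B3LYP-D3(BJ)/def2-SVP in the gas phase. In electronic energy in the gas phase, the change from B3LYP-D3(BJ)/def2-SVP to ωB97X-D/def2-TZVP//B3LYP-D3(BJ)/def2-SVP raises the barrier, counted from the reactant at its lowest located minimum, by 1.2 kcal/mol.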